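Question: how high is the barrier for the ring closure `N=[C:8]=[CH2:3].C[N:6]=[N+:2]=[N-:4]>>[H]/N=[C:8]1\[N:6](C)[N:2]=[N:4][CH2:3]1`, how long are the two new bonds at its saddle point, and where along the path does that saddle point lie?

The forecaster could see the drawn structures, the list of bonds that change, the level of theory and the medium. It could see no energy, no length and no bond order from the calculation. To name the molecules: partner A is `C[N:6]=[N+:2]=[N-:4]`, which bears N2, N4 and N6, and partner B is `[CH2:3]=[C:8]=N`, which bears C3 and C8. As drawn, partner A is a chain of three nitrogen atoms with a methyl group on N6. Partner B is a cumulene with the methylene carbon C3 at one end, C8 in the middle and an imine nitrogen at the other end. C3-N4 forms and N6-C8 forms, so the product holds a ring of five atoms, and the imine nitrogen on C8 stays outside that ring.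

The forecaster reasoned that C8 would be the electrophilic carbon of partner B and that C3 would carry the nucleophilic character. It thought that N6 would be the nucleophilic end of partner A and that N4 would be the electrophilic end. To the forecaster the contact of N6 with C8 was the main donor-acceptor contact, so it expected N6-C8 to be the shorter of the two new bonds at the saddle point. C3-N4 was expected to trail and to close only beyond the saddle point. On the barrier, the forecaster argued that a cumulene should react readily, since the second pi system would stay intact. The forecaster judged that the transition state would be central, since the leading bond should be clearly engaged while the trailing one should still be open.

Now the geometry that the calculation gives. The optimised saddle point, where the reacting atoms form a ring of five atoms, has C3-N4 at 2.11 Å at the transition state. For this bond, the forecast of 2.45 Å for C3-N4 came out 0.34 Å too long. The second new bond comes next: the same structure shows N6-C8 at 2.24 Å. The forecast of 2.05 Å for N6-C8 came out 0.19 Å too short.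

How far have the bonds changed at that point? A convention is needed to say so: by bond order is meant the Wiberg bond order in the IAO basis, by charge the IAO charge, at B3LYP-D3(BJ)/def2-SVP. On that scale, C3-N4 stands at 38% of its change in bond order at the transition state, and N6-C8 stands at 22% of its change in bond order. The guess that N6-C8 would be the shorter, leading bond does not hold: C3-N4 is shorter and further along. For the pair, on average the two forming bonds stand at 30% of their change in bond order. Regarding the place of the saddle point on the path, the blind forecast that the transition state would be central does not hold: the saddle point is early.

What does it take to bring the two molecules into this shape? The convention for the energies comes in here: unless something else is named, an energy here is an electronic energy at M06-2X/def2-TZVP on geometries from B3LYP-D3(BJ)/def2-SVP in the gas phase, and a barrier is counted from the complex of the two partners. Bending the nitrogen chain takes 22.3 kcal/mol of electronic energy to distort partner A into its transition-state shape at B3LYP-D3(BJ)/def2-SVP in the gas phase. The cumulene needs 9.0 kcal/mol of electronic energy to distort partner B into its transition-state shape at B3LYP-D3(BJ)/def2-SVP in the gas phase. Against these stands an electronic interaction energy of -14.2 kcal/mol between the two distorted partners at the transition state at B3LYP-D3(BJ)/def2-SVP in the gas phase.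

The height of the barrier is the remaining part of the question. In the calculation the climb comes out as a 30.9 kcal/mol barrier in electronic energy above the complex of the two partners at M06-2X/def2-TZVP//B3LYP-D3(BJ)/def2-SVP in the gas phase. Set against that number, the blind forecast of 16.0 kcal/mol for the barrier in electronic energy above the complex of the two partners at M06-2X/def2-TZVP//B3LYP-D3(BJ)/def2-SVP in the gas phase came out 14.9 kcal/mol too low.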